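On the reactant side of `C[C:7](N)([CH:3]=O)[CH3:4]>>C[C:7](N)=[CH2:4].O=[CH2:3]`, C7 is a carbon with four non-hydrogen neighbours: a methyl group, an amino group, the aldehyde carbon C3 and the methyl carbon C4, which carries H4 among its three hydrogens. The bonds that change in this step: a carbon-hydrogen bond forms, a carbon-carbon bond breaks, a carbon-hydrogen bond breaks and a carbon-carbon single bond becomes a double bond; the members of its class, steps that start from one molecule, drawn from two public data sets and recomputed here, share this pattern. The class takes in which changing bonds share an atom and leaves out all else in a structure; in size the members go up to 10 non-hydrogen atoms.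

What kind of molecule is the reactant? `C[C:7]([CH3:4])(N)[CH:3]=O` is an aldehyde with an amino group on the carbon next to the carbonyl group; C3 bears the doubly bonded oxygen and one hydrogen of its own.

Which bonds change, and between which atoms? H4 passes from C4 to C3: the C4-H4 bond breaks and the new C3-H4 bond forms. C7-C3 breaks, which parts the aldehyde group from C7, and C7-C4 rises to a double bond. At the saddle point the reacting atoms C3, C7, C4 and H4 form a ring of four atoms.

What comes out of the step? Two molecules. `[CH2:4]=[C:7](C)N` is an enamine, new in its double bond between C7 and C4, and C4 is now a methylene end. `[CH2:3]=O` is formaldehyde, with H4 as the new second hydrogen on C3.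

Electronic energies in the gas phase, barriers from the minimum at the reactant end of the path; both levels on geometries from B3LYP-D3(BJ)/def2-SVP. Between M06-2X/def2-TZVP and ωB97M-V/def2-TZVP this step's barrier moves by +0.8 kcal/mol: from 76.8 kcal/mol to 77.6 kcal/mol. Among the 309 steps of its class computed alike the median move is +0.2 kcal/mol; between -1.6 kcal/mol and +1.3 kcal/mol lie eight of ten: this step lies inside that span. The class's median move is small, +0.2 kcal/mol, so it is the allowance that counts; the barrier at ωB97M-V/def2-TZVP of a next step computed alike is estimated by its barrier at M06-2X/def2-TZVP with the class's median added, give or take 1.8 kcal/mol: of the steps counted, eight of ten or more bear that out. If nothing is added, this step's barrier at M06-2X/def2-TZVP is 0.8 kcal/mol off the one at ωB97M-V/def2-TZVP; with the median added the sum reads 77.0 kcal/mol and misses by 0.6 kcal/mol: within the allowance. The 309 steps counted include this step.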